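In `Br[C:2]#[N+:4][O-:1].CC(C)C(=O)[CH:5]=[CH2:9]>>CC(C)C(=O)[C@@H:5]1[O:1][N:4]=[C:2](Br)[CH2:9]1` the bonds to be made are C2-C9 and O1-C5, and the bonds to be reduced in order are C2-N4 and C9-C5.

As drawn, from left to right, this step is a 1,3-dipolar cycloaddition of a nitrile oxide to an alkene.

What does the nitrile oxide `Br[C:2]#[N+:4][O-:1]` bring to the step? It is a short chain: O1 is bonded to N4, and N4 to C2 by a triple bond. O1 carries the formal negative charge and N4 the formal positive charge. C2 bears bromine as its one substituent and has no hydrogen.

What does the alkene `CC(C)C(=O)[CH:5]=[CH2:9]` bring? C5 and C9 are the two carbons of its double bond. C9 is a methylene end with two hydrogens. C5 bears one hydrogen and the carbonyl carbon of a ketone, and the far side of that carbonyl carries an isopropyl group. Neither the carbonyl nor the isopropyl group has a bond that changes.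

Which end of the alkene meets which end of the nitrile oxide? C2-C9 forms at the methylene end, so the carbon with bromine is joined to that end. O1-C5 forms at the carbon with the ketone.

What becomes of the multiple bonds? C2-N4 drops to a double bond, and C9-C5 drops to a single bond.

What shape does the saddle point have? There the reacting atoms form a ring of five atoms, and the ketone's carbonyl group is s-cis to the reacting C9-C5 double bond.

What is new in the product `CC(C)C(=O)[C@@H:5]1[O:1][N:4]=[C:2](Br)[CH2:9]1`? A five-membered ring closes through O1, N4, C2, C9 and C5. The formal charges are gone, and C5, now bearing ring oxygen, is drawn with one defined configuration.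

Both barriers are electronic energies in the gas phase, counted from the complex of the two partners, on geometries from B3LYP-D3(BJ)/def2-SVP. From the separated molecules this step's barrier at B3LYP-D3(BJ)/def2-SVP reads 1.2 kcal/mol; they first bind to a complex 7.6 kcal/mol below them, and from that complex the barriers here are counted. Keep basis-set superposition in mind: with a double-zeta basis, partners that sit close use each other's basis functions, so the complex and the saddle point both come out a few kcal/mol too low relative to the separated molecules.

8.8 kcal/mol at B3LYP-D3(BJ)/def2-SVP, 12.2 kcal/mol at ωB97M-V/def2-TZVP: this step's barrier moves by +3.4 kcal/mol between the two. Of its class 1,474 steps are computed alike: for them that move has a median of +2.7 kcal/mol, and eight of ten lie between +1.7 kcal/mol and +3.5 kcal/mol: this step lies inside that span. The barrier at B3LYP-D3(BJ)/def2-SVP with the class's median added came within 1.0 kcal/mol of the barrier at ωB97M-V/def2-TZVP in eight of ten or more of these steps: allow for as much on a next step of the class. For this step the sum is 11.5 kcal/mol and the barrier at ωB97M-V/def2-TZVP 12.2 kcal/mol: 0.7 kcal/mol apart, within the allowance; without the median added the miss is 3.4 kcal/mol; this step is one of the 1,474 steps counted.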